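How high is the barrier for the step `CC(=O)[C:1]#[N+:4][O-:8].C=CCN1C(=O)[CH:5]=[CH:3]C1=O>>C=CCN1C(=O)[C@H:5]2[C:1](C(C)=O)=[N:4][O:8][C@H:3]2C1=O`, and what does its transition state look like?

The forecaster thought that both molecules looked electron poor. It reasoned that the acetyl group would pull electron density out of the dipole and that the two imide carbonyls would do the same to the alkene. Before we follow that thought, let us name what is on the page.

The step drawn here, read from left to right, is a 1,3-dipolar cycloaddition of a nitrile oxide to an alkene.

Partner A is `CC(=O)[C:1]#[N+:4][O-:8]`, which bears C1, N4 and O8, and partner B is `C=CCN1C(=O)[CH:5]=[CH:3]C1=O`, which bears C3 and C5.

Read the drawing atom by atom and you can see what has to change. C1-C5 forms and O8-C3 forms, and those two new bonds close a five-membered ring through C1, N4, O8, C3 and C5. That ring shares the edge C3-C5 with the ring that bears the two carbonyl groups. C5-C3 drops to a single bond, and C1-N4 drops from a triple to a double bond. The acetyl group stays on C1, and the chain with the terminal double bond stays on the ring nitrogen as drawn.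

Now return to the forecaster. The forecaster reasoned that with both ends depleted no clean pairing of nucleophile and electrophile would be available. It argued that a strong charge-transfer stabilization would be missing as well. It concluded that the barrier should sit in the middle of the range for additions of this kind. It thought that the small linear dipole would keep the cost of distortion down. It assumed that a count from a loosely bound complex would leave the entropic penalty largely paid.

For the shape of the transition state, the forecaster reasoned that the carbon end of the dipole would interact the more strongly. It expected C1-C5 to be further advanced than O8-C3 at the transition state. It judged that both distances would remain well beyond their final values and that the pi systems would be disturbed only slightly. It concluded that the transition state should be early on the path from complex to product.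

Now to the calculation, one question at a time. Begin with the geometry of the saddle point, where the two forming bonds can be measured directly. The optimised structure has C1-C5 at 2.18 Å at the transition state. The forecast of 2.20 Å for C1-C5 is 0.02 Å longer than the calculated value and counts as a hit. At the other end of the forming ring, it has O8-C3 at 2.29 Å. The forecast of 2.40 Å for O8-C3 is 0.11 Å longer than the calculated value and counts as a hit. For scale, the finished ring has C1-C5 at 1.52 Å at the product end of the path and O8-C3 at 1.45 Å.

Lengths are one measure, and bond orders are a second. Charges are IAO charges and bond orders are Wiberg bond orders in the IAO basis, at B3LYP-D3(BJ)/def2-SVP. The saddle point shows C1-C5 with a bond order of 0.32 at the transition state and O8-C3 with a bond order of 0.23. Inside the two partners, the computed structure shows C1-N4 with a bond order of 2.04, C5-C3 with a bond order of 1.55 and N4-O8 with a bond order of 1.47. Each forming bond can be placed on its own scale: C1-C5 has covered 32% of the way to its product bond order, and O8-C3 has covered 24% of the way to its product bond order. On average the two forming bonds stand at 28% of their change in bond order. As for the place of the transition state on the path, the blind forecast that the transition state would be early holds: this is an early transition state.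

Charge is the next thing to look at across the pair of molecules. Partner A has given up 0.04 e of charge at the transition state, and partner B has taken up 0.04 e of charge at the transition state. For the frontier orbitals of the separate partners, the gap from the HOMO of partner A to the LUMO of partner B at B3LYP-D3(BJ)/def2-SVP, 4.8 eV, is smaller than the gap from the HOMO of partner B to the LUMO of partner A at B3LYP-D3(BJ)/def2-SVP, 5.2 eV.

The energies come last, and they need a convention. Unless the sentence names something else, read every energy as free energy (low modes after Grimme, 1 M) at ωB97M-V/def2-TZVP on geometries from B3LYP-D3(BJ)/def2-SVP in the gas phase and every barrier as measured from the complex of the two partners. The whole step comes with a -34.6 kcal/mol reaction energy in free energy (low modes after Grimme, 1 M) between the minima at the two ends of the path at ωB97M-V/def2-TZVP//B3LYP-D3(BJ)/def2-SVP in the gas phase.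

For the cost of reaching the saddle point, take the two partners apart and look at each. The 17.1 kcal/mol of electronic energy to distort partner A, the 5.2 kcal/mol of electronic energy to distort partner B and the electronic interaction energy of -19.7 kcal/mol between them add up to the barrier of 2.6 kcal/mol in electronic energy above the separated molecules at B3LYP-D3(BJ)/def2-SVP in the gas phase.

Now the number you asked about. The step carries a barrier of 17.8 kcal/mol in free energy (low modes after Grimme, 1 M) above the complex of the two partners at ωB97M-V/def2-TZVP//B3LYP-D3(BJ)/def2-SVP in the gas phase. The blind forecast of 22.0 kcal/mol for the barrier in free energy (low modes after Grimme, 1 M) above the complex of the two partners at ωB97M-V/def2-TZVP//B3LYP-D3(BJ)/def2-SVP in the gas phase lies 4.2 kcal/mol over the calculated value.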